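Both reactions start from the same alcohol, `CO`, and both end with it turned into `C=O`. In each, the alcohol hands two hydrogens to a ketone that carries a trifluoromethyl group on its carbonyl carbon. With labels, the 2-pyridyl reaction reads `[CH3:6][OH:9].FC(F)(F)[C:4](c1ccccn1)=[O:1]>>[CH2:6]=[O:9].FC(F)(F)[C@H:4](c1ccccn1)[OH:1]`, and the 2-chlorophenyl ketone is `FC(F)(F)[C:4](c1ccccc1Cl)=[O:1]`. The job at the reacting atoms is identical in the two: H6-C6 breaks and H6-C4 forms, O9-H9 breaks and H9-O1 forms, all in the same step. Meanwhile C4-O1 drops to a single bond and C6-O9 rises to a double bond.

The only difference is the group on C4, an atom that gains a bond to the former H6. In the 2-pyridyl ketone, a ring nitrogen stands next to the ring carbon bonded to C4. In the 2-chlorophenyl ketone, the carbon at that spot carries a chlorine. What does this swap do to the barrier? And where does it show at the transition state: at the C4 end, where H6 arrives, or at the O1 end, where H9 arrives?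

Now the energies: energies are given in electronic energy at ωB97M-V/def2-TZVP//B3LYP-D3(BJ)/def2-SVP in the gas phase, unless something else is named, and a barrier is counted from the separated molecules. Going from the 2-pyridyl member to the 2-chlorophenyl member lowers the barrier in electronic energy above the separated molecules at ωB97M-V/def2-TZVP//B3LYP-D3(BJ)/def2-SVP in the gas phase by 2.6 kcal/mol, from 28.5 kcal/mol to 25.9 kcal/mol.

Next, the two transition states, bond by bond. Charges are IAO charges and bond orders are Wiberg bond orders in the IAO basis, at B3LYP-D3(BJ)/def2-SVP. Start at C4, which carries the changed group, with the two bonds to the former H6. The two members are about the same in the H6-C4 distance, the H6-C6 distance, the charge on H6, the charge on C6, the charge on O9, the charge on H9, the charge on C4 and the charge on O1, all at the transition state. Then move to O1, the neighbour of C4, which takes H9. H9-O1 at the transition state of the 2-chlorophenyl member, 1.25 Å, is longer than that bond at the transition state of the 2-pyridyl member, 1.20 Å. The other bond to that hydrogen is O9-H9, on the alcohol's side. O9-H9 at the transition state of the 2-pyridyl member, 1.18 Å, is longer than that bond at the transition state of the 2-chlorophenyl member, 1.14 Å.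

How evenly do the bonds change within each member? At the transition state of the 2-pyridyl member, H6-C4, H9-O1, H6-C6 and O9-H9 are about equally far along. At the transition state of the 2-chlorophenyl member, H9-O1 and O9-H9 are about equally far along, and at the transition state of the 2-chlorophenyl member, H6-C6 and H6-C4 are about equally far along. As for the position along the path, the transition state is central in both members.

Where does the step end? Each ketone comes out as its alcohol, `O[C@@H](c1ccccn1)C(F)(F)F` and `O[C@@H](c1ccccc1Cl)C(F)(F)F`. The reaction energy in electronic energy between the separate, relaxed molecules of the two sides at ωB97M-V/def2-TZVP//B3LYP-D3(BJ)/def2-SVP in the gas phase for the 2-pyridyl member, -3.5 kcal/mol, and that for the 2-chlorophenyl member, -3.9 kcal/mol, are about the same. A second pair of barrier numbers closes the comparison: the barrier in electronic energy above the separated molecules at B3LYP-D3(BJ)/def2-SVP in the gas phase for the 2-pyridyl member, 19.7 kcal/mol, is higher than that for the 2-chlorophenyl member, 16.4 kcal/mol.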